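`C[CH:6]=[N+:3]=[N-:5].COC[CH:7]=[CH2:8]`

Student: If a paper quotes a barrier for this cycloaddition, how does the number depend on the level at which it is given?

Tutor: Begin with the ring in which the bonds change. At the saddle point the reacting atoms form a ring of five atoms: C6, N3 and N5 from one molecule, C7 and C8 from the other. The three-atom partner is `C[CH:6]=[N+:3]=[N-:5]`, where C6 carries a methyl group, N3 bears the formal positive charge and the terminal N5 the negative one. The two-atom partner is `COC[CH:7]=[CH2:8]`, an alkene whose C7 holds the methoxymethyl group, while C8 is the methylene end. Two bonds form: C6-C8 is a new bond and N5-C7 is a new bond. As drawn, C6-N3 drops to a single bond, and C8-C7 drops to a single bond as well. The product is `COC[C@H:7]1[N:5]=[N:3][C@@H:6](C)[CH2:8]1`, in which the methyl group on C6 and the methoxymethyl group on C7 stand on the carbons next to the two nitrogens.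

The drawings say nothing about energies, and two questions are open. How high does the saddle point lie above the two molecules? And which number appears when the energy is evaluated again at another level? The saddle point and the minima on both sides were optimised once, and each further level is a single point on those structures. A convention comes before any number: barriers are counted from the separated molecules; unless something else is named they are given in electronic energy, in the gas phase, at B3LYP-D3(BJ)/def2-SVP.

With the geometry's own level, the step has a 9.7 kcal/mol barrier in electronic energy above the separated molecules at B3LYP-D3(BJ)/def2-SVP in the gas phase. The energy of the whole step comes out as a -38.7 kcal/mol reaction energy in electronic energy between the separate, relaxed molecules of the two sides at B3LYP-D3(BJ)/def2-SVP in the gas phase.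

Next, keep the name of the method and change the basis set. The calculation then finds an 11.7 kcal/mol barrier in electronic energy above the separated molecules at B3LYP-D3(BJ)/def2-TZVP//B3LYP-D3(BJ)/def2-SVP in the gas phase. As for the shift, set against B3LYP-D3(BJ)/def2-SVP, B3LYP-D3(BJ)/def2-TZVP//B3LYP-D3(BJ)/def2-SVP raises the barrier, counted from the separated molecules, by 1.9 kcal/mol, both in electronic energy in the gas phase. For the reaction, this level yields a -34.0 kcal/mol reaction energy in electronic energy between the separate, relaxed molecules of the two sides at B3LYP-D3(BJ)/def2-TZVP//B3LYP-D3(BJ)/def2-SVP in the gas phase.

Finally, keep that second basis set and change the method. Here the step shows a 14.6 kcal/mol barrier in electronic energy above the separated molecules at ωB97X-D/def2-TZVP//B3LYP-D3(BJ)/def2-SVP in the gas phase, and its energy balance is a -41.5 kcal/mol reaction energy in electronic energy between the separate, relaxed molecules of the two sides at ωB97X-D/def2-TZVP//B3LYP-D3(BJ)/def2-SVP in the gas phase. Measured from where we started, set against B3LYP-D3(BJ)/def2-SVP, ωB97X-D/def2-TZVP//B3LYP-D3(BJ)/def2-SVP raises the barrier, counted from the separated molecules, by 4.8 kcal/mol, both in electronic energy in the gas phase.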